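`O=c1o[cH:6][cH:3][cH:5][cH:8]1.C1CC1[CH:1]=[CH2:9]>>O=C1O[C@H:6]2[CH:3]=[CH:5][C@@H:8]1[CH2:9][C@H:1]2C1CC1`

`O=c1o[cH:6][cH:3][cH:5][cH:8]1.CC(=O)O[CH:1]=[CH2:9]>>CC(=O)O[C@@H:1]1[C@@H:6]2OC(=O)[C@@H:8]([CH:5]=[CH:3]2)[CH2:9]1`

The pair shown is made of two reactions of a single class: each time, from left to right as drawn, a Diels-Alder reaction of a 2-pyrone with an alkene.

Both members share the pyrone on the left-hand side, with the same labelled atoms: its ring runs from the ring oxygen through C6, C3, C5 and C8 to the carbonyl carbon, with double bonds drawn at C3-C6 and C8-C5. Beside it stands an alkene with the double bond C9-C1, where C9 is a methylene end. Each right-hand side is a single bicyclic molecule: a six-membered carbon ring spanned by a two-atom bridge made of the carbonyl carbon and the ring oxygen. Two bonds form in both members, C8-C9 and C6-C1. C9-C1 drops to a single bond, C3-C6 drops to a single bond and C8-C5 drops to a single bond, while C5-C3 rises to a double bond; no bond breaks. The one group changed is the substituent on C1: a cyclopropyl group, bonded through one of its ring carbons, in the cyclopropyl member, and an acetoxy group, bonded through its single-bonded oxygen, in the acetoxy member. On both sides the group stands on C1, an atom whose bonds change. On the right-hand side C1 is bonded to C6 and C9, which places the group next to both of these atoms.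

The four numbers rest on the structures optimised at B3LYP-D3(BJ)/def2-SVP; only the level changes; the reaction energies stay electronic and in the gas phase; which member has the lower, that is the more negative, reaction energy is said only for differences above 1.0 kcal/mol; either member's reaction energy is a difference between the separate, relaxed molecules of the two sides: right-hand side less left-hand side.

For the reaction energy at B3LYP-D3(BJ)/def2-SVP the calculation returns -25.5 kcal/mol for the cyclopropyl member and -26.4 kcal/mol for the acetoxy member; with a difference of 0.9 kcal/mol no lower member is named.

The cyclopropyl member has a reaction energy of -30.5 kcal/mol at ωB97M-V/def2-TZVP, the acetoxy member one of -31.6 kcal/mol, so that the acetoxy member lies 1.1 kcal/mol lower.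

The difference, the acetoxy member's reaction energy less the cyclopropyl member's, is what a formal exchange would cost or give: the acetoxy member's reaction forwards together with the cyclopropyl member's backwards.

The cyclopropyl member's reaction energy shifts by -5.0 kcal/mol between B3LYP-D3(BJ)/def2-SVP and ωB97M-V/def2-TZVP; the acetoxy member's shifts by -5.2 kcal/mol; that takes the difference from -0.9 kcal/mol to -1.1 kcal/mol: a change of 0.2 kcal/mol.

Within the class (168 counted pairs from 123 reactions), a pair's difference changes by a median of 0.6 kcal/mol, against 5.1 kcal/mol for a reaction energy alone, both as sizes; in eight pairs out of ten the change is 1.3 kcal/mol or less; 118 pairs can be ranked at B3LYP-D3(BJ)/def2-SVP, and at ωB97M-V/def2-TZVP the ranking is unchanged in 94, reversed in none and lost, as too close, in 24; the pairs counted for the class include this pair.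

For a pair of the class that was not counted, take the difference as it stands at B3LYP-D3(BJ)/def2-SVP and use that value at ωB97M-V/def2-TZVP: eight pairs out of ten stay within 1.3 kcal/mol; the ranking is kept in 94 of 118 ranked pairs; one reaction energy alone shifts by 5.1 kcal/mol in the median, at least double the 0.6 kcal/mol of a difference; what is measured is the change of level, not the error of either level.

The rule, applied to this pair, misses by 0.2 kcal/mol, within the 1.3 kcal/mol allowed; the call is too close at B3LYP-D3(BJ)/def2-SVP; at ωB97M-V/def2-TZVP the lower reaction energy belongs to the acetoxy member.

How often such an estimate holds was counted on some computed cases of the class; for further cases it may hold less often.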